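`COCC1(C)CC[C:6](=[O+:1][O-:3])CC1`

The molecule holds a six-membered carbon ring. C6 belongs to this ring, with a methylene group on either side of it. Three bonds from C6 in either direction lies a ring carbon that carries a methyl group and a methoxymethyl group. O1 stands on C6 through a double bond and carries a positive charge. O3 stands on O1 and carries a negative charge.

The reaction as drawn is `COCC1(C)CC[C:6](=[O+:1][O-:3])CC1>>COCC1(C)CC[C:6]2(CC1)[O:1][O:3]2`. C6-O3 forms as a new bond, and C6-O1 drops to a single bond. The product has a three-membered ring holding two oxygen atoms.

As drawn, from left to right, this step is a closure of a carbonyl oxide to a dioxirane.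

How high is the climb from the open form to the saddle point? Unless something else is named, an energy here is an electronic energy at ωB97M-V/def2-TZVP on geometries from B3LYP-D3(BJ)/def2-SVP in the gas phase and a barrier is counted from the reactant at its lowest located minimum. The closure has a barrier of 20.1 kcal/mol at ωB97M-V/def2-TZVP//B3LYP-D3(BJ)/def2-SVP in the gas phase, in electronic energy, above the reactant at its lowest located minimum.

What becomes of that number when the bare electronic energy gives way to other kinds of energy? Zero-point energy comes in next, and the closure has a barrier of 19.2 kcal/mol at ωB97M-V/def2-TZVP//B3LYP-D3(BJ)/def2-SVP in the gas phase, in electronic energy with zero-point energy, above the reactant at its lowest located minimum.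

Enthalpy is the next kind, and the step has a barrier of 19.0 kcal/mol at ωB97M-V/def2-TZVP//B3LYP-D3(BJ)/def2-SVP in the gas phase, in enthalpy, above the reactant at its lowest located minimum.

Free energy comes after that, and the calculation arrives at a barrier of 19.6 kcal/mol at ωB97M-V/def2-TZVP//B3LYP-D3(BJ)/def2-SVP in the gas phase, in free energy (harmonic, 1 atm), above the reactant at its lowest located minimum. The other standard state brings a barrier of 19.6 kcal/mol at ωB97M-V/def2-TZVP//B3LYP-D3(BJ)/def2-SVP in the gas phase, in free energy (harmonic, 1 M), above the reactant at its lowest located minimum.

The softest vibrations get a separate treatment. The treatment of low modes after Grimme gives each vibration an entropy between that of a harmonic oscillator and that of a free rotor, the softer the vibration the closer to the rotor, while zero-point energy and enthalpy stay harmonic. With this treatment the closure has a barrier of 19.4 kcal/mol at ωB97M-V/def2-TZVP//B3LYP-D3(BJ)/def2-SVP in the gas phase, in free energy (low modes after Grimme, 1 atm), above the reactant at its lowest located minimum. The other standard state brings a barrier of 19.4 kcal/mol at ωB97M-V/def2-TZVP//B3LYP-D3(BJ)/def2-SVP in the gas phase, in free energy (low modes after Grimme, 1 M), above the reactant at its lowest located minimum.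

What do other levels give on the same structures? In the calculation, keeping the structures of the saddle point and of the minima on both sides as B3LYP-D3(BJ)/def2-SVP gave them, the barrier in electronic energy above the reactant at its lowest located minimum in the gas phase is 22.4 kcal/mol at B3LYP-D3(BJ)/def2-SVP, 22.8 kcal/mol at M06-2X/6-311+G(d,p), 23.7 kcal/mol at PBE0-D3(BJ)/def2-SVP, 22.3 kcal/mol at ωB97X-D/6-311+G(d,p) and 20.1 kcal/mol at ωB97M-V/def2-TZVP.

What does a surrounding continuum change? For the first medium, at B3LYP-D3(BJ)/def2-SVP, in electronic energy, the SMD (solvation model based on density) continuum model of acetonitrile in place of the gas phase moves the barrier, counted from the reactant at its lowest located minimum, by 0.2 kcal/mol: the two values count as about the same. For the second, at B3LYP-D3(BJ)/def2-SVP, in electronic energy, the SMD (solvation model based on density) continuum model of toluene in place of the gas phase moves the barrier, counted from the reactant at its lowest located minimum, by 0.2 kcal/mol: the two values count as about the same.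

Where does the closure lead? The path ends at the product with the three-membered ring.

The step shows a reaction energy of -24.9 kcal/mol at ωB97M-V/def2-TZVP//B3LYP-D3(BJ)/def2-SVP in the gas phase, in electronic energy, between the minima at the two ends of the path.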